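`FC(F)(F)O[C:4]([O:6][CH2:1][CH:7]=[CH2:3])=[CH2:5]`

I start with the ring of atoms in which the bonds change: C1, C7, C3, C5, C4, O6. I read them off `FC(F)(F)O[C:4]([O:6][CH2:1][CH:7]=[CH2:3])=[CH2:5]`. O6 carries the allyl group through C1. C7 sits between C1 and C3. On the other side O6 is bonded to C4, and C4 bears the methylene C5 and the trifluoromethoxy group. The ends C3 and C5 are not yet joined.

Now I move the bonds. C5-C3 forms. O6-C1 breaks. C4-O6 rises to a double bond. C1-C7 rises to a double bond. C5-C4 drops to a single bond. C7-C3 drops to a single bond. That leaves me with `FC(F)(F)O[C:4](=[O:6])[CH2:5][CH2:3][CH:7]=[CH2:1]`, a carbonyl at C4 and a terminal alkene at C1. One bond forms, one bond breaks, all in the same step. At the saddle point the reacting atoms form a ring of six atoms, and its shape is a chair.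

How high is the barrier? And how does the number differ from one level to another? I fix my convention before any energy: the level is B3LYP-D3(BJ)/def2-SVP in the gas phase and the energies are given in electronic energy, unless something else is named; a barrier is counted from the reactant at its lowest located minimum. All other levels are single points on the structures optimised there.

At the geometry's own level the calculation gives an 18.3 kcal/mol barrier in electronic energy above the reactant at its lowest located minimum at B3LYP-D3(BJ)/def2-SVP in the gas phase. The step ends with a reaction energy in electronic energy between the separate, relaxed molecules of the two sides at B3LYP-D3(BJ)/def2-SVP in the gas phase that comes to -31.2 kcal/mol.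

I take the closest name next. The computed value is an 18.6 kcal/mol barrier in electronic energy above the reactant at its lowest located minimum at B3LYP/6-31G(d)//B3LYP-D3(BJ)/def2-SVP in the gas phase. As for the shift, in electronic energy in the gas phase, the change from B3LYP-D3(BJ)/def2-SVP to B3LYP/6-31G(d)//B3LYP-D3(BJ)/def2-SVP moves the barrier, counted from the reactant at its lowest located minimum, by 0.3 kcal/mol, which counts as about the same.

I keep that basis set and change the functional. I find a 23.4 kcal/mol barrier in electronic energy above the reactant at its lowest located minimum at M06-2X/6-31G(d)//B3LYP-D3(BJ)/def2-SVP in the gas phase. Against the geometry's own level, in electronic energy in the gas phase, the change from B3LYP-D3(BJ)/def2-SVP to M06-2X/6-31G(d)//B3LYP-D3(BJ)/def2-SVP raises the barrier, counted from the reactant at its lowest located minimum, by 5.1 kcal/mol.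

Then the next name on my list. Here stands a 21.4 kcal/mol barrier in electronic energy above the reactant at its lowest located minimum at PBE0-D3(BJ)/def2-SVP//B3LYP-D3(BJ)/def2-SVP in the gas phase. For this one, in electronic energy in the gas phase, the change from B3LYP-D3(BJ)/def2-SVP to PBE0-D3(BJ)/def2-SVP//B3LYP-D3(BJ)/def2-SVP raises the barrier, counted from the reactant at its lowest located minimum, by 3.1 kcal/mol.

One level remains. It yields a 23.5 kcal/mol barrier in electronic energy above the reactant at its lowest located minimum at ωB97X-D/def2-TZVP//B3LYP-D3(BJ)/def2-SVP in the gas phase. For the shift, in electronic energy in the gas phase, the change from B3LYP-D3(BJ)/def2-SVP to ωB97X-D/def2-TZVP//B3LYP-D3(BJ)/def2-SVP raises the barrier, counted from the reactant at its lowest located minimum, by 5.3 kcal/mol.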